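I begin with what the forecaster could see. It had the two structures, the bonds that change, the level and the medium. It had no energy, no length and no charge from the calculation.

So I read the drawing too. Partner A is `[BH3-:3][NH3+:1]`, which bears N1, B3, H3 and H1, and partner B is `N#Cc1cccc(C[CH:4]=[O:6])c1`, which bears C4 and O6. In partner A, boron carries H3 and nitrogen carries H1. In partner B, a methylene group joins the aryl ring to the aldehyde carbon C4, and the ring bears the cyano group. H3-C4 and H1-O6 form. B3-H3 and H1-N1 break. C4-O6 drops to a single bond.

Now the forecaster's line of thought. The forecaster pictured H3 going to C4 as a hydride and H1 going to O6 as a proton. It reasoned that pairing both transfers in one step would avoid a costly charged intermediate. It expected a moderate barrier. The forecaster argued that the hydride transfer would run ahead of the proton transfer. It reasoned that the boron-hydrogen bond would be the weaker one. It expected B3-H3 to be stretched at the saddle point and H1-O6 to be still long there. The forecaster judged the transition state central.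

I turn to the calculation and start with geometry. The boron side opens with B3-H3 measuring 1.23 Å at the reactant end of the path. Then comes B3-H3 measuring 1.38 Å at the transition state. The forecast of 1.38 Å for B3-H3 is exactly the calculated value and counts as a hit.

On the oxygen side, the path ends with H1-O6 measuring 0.97 Å at the product end of the path. Back at the saddle point, the optimised structure has H1-O6 measuring 1.38 Å at the transition state. The forecast of 1.45 Å for H1-O6 is 0.07 Å longer than the calculated value and counts as a hit.

Two bonds remain. On the nitrogen side I read H1-N1 measuring 1.03 Å at the reactant end of the path, and then H1-N1 measuring 1.14 Å at the transition state. On the carbon side I read H3-C4 measuring 1.38 Å, and then H3-C4 measuring 1.11 Å at the product end of the path.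

Now the height of the pass. Barriers are counted from the separated molecules; unless something else is named they are given in electronic energy, in the gas phase, at ωB97M-V/def2-TZVP//B3LYP-D3(BJ)/def2-SVP. Which orbital pair lies closer across the two partners? The gap from the HOMO of partner A to the LUMO of partner B at B3LYP-D3(BJ)/def2-SVP, 5.8 eV, is smaller than the gap from the HOMO of partner B to the LUMO of partner A at B3LYP-D3(BJ)/def2-SVP, 7.4 eV.

I split the climb into distortion and interaction. The 19.4 kcal/mol of electronic energy to distort partner A, the 14.7 kcal/mol of electronic energy to distort partner B and the electronic interaction energy of -40.1 kcal/mol between them add up to the barrier of -6.0 kcal/mol in electronic energy above the separated molecules at B3LYP-D3(BJ)/def2-SVP in the gas phase.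

One barrier remains. The calculation gives a barrier in electronic energy above the separated molecules at ωB97M-V/def2-TZVP//B3LYP-D3(BJ)/def2-SVP in the gas phase that comes to 0.8 kcal/mol. The blind forecast of 24.0 kcal/mol for the barrier in electronic energy above the separated molecules at ωB97M-V/def2-TZVP//B3LYP-D3(BJ)/def2-SVP in the gas phase lies 23.2 kcal/mol over the calculated value.

For the step from end to end I have a reaction energy in electronic energy between the separate, relaxed molecules of the two sides at ωB97M-V/def2-TZVP//B3LYP-D3(BJ)/def2-SVP in the gas phase that comes to -25.7 kcal/mol.

That leaves the electrons and the look of the saddle point. I need two yardsticks for this. Bond orders are Wiberg bond orders in the IAO basis and charges are IAO charges, at B3LYP-D3(BJ)/def2-SVP.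

Where does the charge go? Partner A has given up 0.28 e of charge at the transition state, and partner B has taken up 0.28 e of charge at the transition state. At O6 I compare -0.39 e on O6 at the reactant end of the path with -0.54 e on O6 at the transition state.

How far has each bond come? I take the hydrogen H3 first. B3-H3 has covered 48% of the way to its product bond order, and H3-C4 has covered 45% of the way to its product bond order. Now the hydrogen H1. H1-O6 has covered 30% of the way to its product bond order, and H1-N1 has covered 29% of the way to its product bond order. One comparison across the two hydrogens is worth making. B3-H3 is further along than H1-N1 at the transition state.

I pool the four bonds. On average the four forming and breaking bonds stand at 38% of their change in bond order at the transition state. The blind forecast that the transition state would be central does not hold: the saddle point is early.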